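Two molecules of one build stand side by side, the methyl member `[CH2:6]=[N+:2](C)[CH-:4]/[CH:7]=[CH:3]/C` and the 4-cyanophenyl member `[CH2:6]=[N+:2]([CH-:4]/[CH:7]=[CH:3]/C)c1ccc(C#N)cc1`. Each has a formal plus charge on N2 and a formal minus charge on C4. Bonded to N2 are the methylene carbon C6, the carbon C4 and the group that differs. From C4 the chain runs through C7 to C3, and C3 bears a methyl group.

The step, drawn here for the methyl member, is `C[N+:2](=[CH2:6])[CH-:4]/[CH:7]=[CH:3]/C>>C[N:2]1[CH2:6][C@@H:3](C)[CH:7]=[CH:4]1`. C6-C3 forms, C4-C7 rises to a double bond, N2-C6 drops to a single bond and C7-C3 drops to a single bond. The product, `C[C@H]1C=CN(C)C1`, holds a ring of five atoms.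

The group that differs sits on N2, next to C6, one end of the new bond. What does the swap from methyl to 4-cyanophenyl do to the barrier, and what happens at the transition state and at the end of the step?

The barrier comes first. Unless something else is named, an energy here is an electronic energy at ωB97M-V/def2-TZVP on geometries from B3LYP-D3(BJ)/def2-SVP in the gas phase and a barrier is counted from the reactant at its lowest located minimum. Across the pair, from the 4-cyanophenyl member to the methyl member the barrier in electronic energy above the reactant at its lowest located minimum at ωB97M-V/def2-TZVP//B3LYP-D3(BJ)/def2-SVP in the gas phase goes up by 2.4 kcal/mol, from 7.2 kcal/mol to 9.6 kcal/mol.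

Now the two transition states. The charges are IAO charges and the bond orders are of Wiberg's kind, in the IAO basis, at B3LYP-D3(BJ)/def2-SVP. C6 is the carbon beside the group on N2, and C3 is its partner in the new bond. How far has C6-C3 come in each member, and what charge sits on each of its two carbons? The two members are about the same in the share of its change in bond order that C6-C3 has made, the charge on C6 and the charge on C3, all at the transition state. Where on the path does each transition state stand? The transition state is early in both members.

The step ends in the product with its ring of five atoms. What energy separates it from the reactant in each member? The reaction energy in electronic energy between the reactant and the product, each at its lowest located minimum at ωB97M-V/def2-TZVP//B3LYP-D3(BJ)/def2-SVP in the gas phase for the 4-cyanophenyl member, -51.9 kcal/mol, is lower than that for the methyl member, -44.4 kcal/mol.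

One question remains, the barrier at the level of the geometries themselves. How does the pair look there? The barrier in electronic energy above the reactant at its lowest located minimum at B3LYP-D3(BJ)/def2-SVP in the gas phase for the methyl member, 11.5 kcal/mol, is higher than that for the 4-cyanophenyl member, 8.4 kcal/mol.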